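In `Clc1ccc([N:9]=[N+:7]=[N-:8])cc1.CCC[C:1]#[C:3]C>>CCC[c:1]1[n:8][n:7][n:9](-c2ccc(Cl)cc2)[c:3]1C`, a para-chlorophenyl group sits on N9 of the azide chain, whose terminal nitrogen is N8, and the alkyne carries a propyl group on C1 and a methyl group on C3. N7 stands between N8 and N9 in the chain, and C1 and C3 are the two carbons of the triple bond. As drawn, from left to right, this step is a 1,3-dipolar cycloaddition of an azide to an alkyne. Partner A is `[N-:8]=[N+:7]=[N:9]c1ccc(Cl)cc1`, which bears N7, N8 and N9, and partner B is `C[C:3]#[C:1]CCC`, which bears C1 and C3. N9-C3 and N8-C1 are the two bonds that form. The drawn product holds a ring of five atoms: C1, C3, N9, N7 and N8.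

From these structures the forecaster reasoned that the filled orbital of the alkyne would donate into the empty orbital of the azide. The forecaster expected the largest lobe of that empty orbital to sit on N8, so the bond from N8 to C1 should be the more developed of the two at the transition state. It expected the same bond to be the shorter of the two. The forecaster reasoned that the pair would have no strong polarization to ease the approach, and it expected a barrier to match. The forecaster thought that the aryl and alkyl groups would each add some cost to the approach.

The optimised structure has N9-C3 at 2.31 Å and N8-C1 at 2.09 Å at the transition state. The forecast of 2.30 Å for N9-C3 turned out 0.01 Å too short, which counts as a hit. Turning to the terminal nitrogen, the forecast of 2.17 Å for N8-C1 turned out 0.08 Å too long, which counts as a hit. For scale, the calculation places N9-C3 at 1.37 Å at the product end of the path and N8-C1 at 1.37 Å.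

The bond orders are of Wiberg's kind, in the IAO basis and the charges are IAO charges, at B3LYP-D3(BJ)/def2-SVP. On that measure, N9-C3 has made 19% of its change in bond order at the transition state, and N8-C1 has made 25% of its change in bond order. The two forming bonds have made 22% of their change in bond order on average, with a synchronicity of 0.85 at the transition state. As for the comparison of the two forming bonds, the blind forecast that N8-C1 would be further along than N9-C3 at the transition state has the numbers leaning in its favour: they put N8-C1 ahead, though not by enough on every measure for a firm call. The bonds inside the partners stand at N9-N7 with a bond order of 1.41 at the transition state, N7-N8 with a bond order of 2.10 and C3-C1 with a bond order of 2.45. The transition state is early, and along the path the bonds change in one stage.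

Now the energies. Unless the sentence names something else, read every energy as enthalpy at ωB97M-V/def2-TZVP on geometries from B3LYP-D3(BJ)/def2-SVP in the gas phase and every barrier as measured from the separated molecules. How high is the barrier? The barrier in enthalpy above the separated molecules in the gas phase, always with the saddle point and the minima on both sides as optimised at B3LYP-D3(BJ)/def2-SVP, comes to 15.2 kcal/mol at B3LYP-D3(BJ)/def2-SVP, 13.4 kcal/mol at B3LYP-D3(BJ)/6-31G(d), 19.4 kcal/mol at M06-2X/6-31G(d), 19.7 kcal/mol at ωB97X-D/def2-SVP and 21.0 kcal/mol at ωB97M-V/def2-TZVP. The blind forecast of 27.5 kcal/mol for the barrier in enthalpy above the separated molecules at ωB97M-V/def2-TZVP//B3LYP-D3(BJ)/def2-SVP in the gas phase turned out 6.5 kcal/mol too high.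

What does it cost to bend each partner into shape? The electronic distortion energy of partner B at B3LYP-D3(BJ)/def2-SVP in the gas phase, 9.9 kcal/mol, is smaller than that of partner A, 20.0 kcal/mol. Set against that stands an electronic interaction energy of -15.1 kcal/mol between the two distorted partners at the transition state at B3LYP-D3(BJ)/def2-SVP in the gas phase.

Where does the step end? The calculation puts it at a reaction energy of -67.3 kcal/mol between the separate, relaxed molecules of the two sides, in enthalpy at ωB97M-V/def2-TZVP//B3LYP-D3(BJ)/def2-SVP in the gas phase.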